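In the reactant of `C[CH:8](C)[C:3]1([S@:5](C)=[O:2])CCC1>>C[C:8](C)=[C:3]1CCC1.C[S:5][OH:2]`, the cyclobutane carbon C3 bears two groups besides its two ring neighbours: a methylsulfinyl group, attached through sulfur S5, and an isopropyl group, attached through its central carbon C8. The step drawn here, read from left to right, is a sulfoxide syn elimination. C3 carries no hydrogen. Sulfur S5 carries a methyl group and the oxygen O2, drawn with a double bond, and it is a stereocentre with its configuration specified in the drawing. C8 is the neighbour of C3 and carries two methyl groups and the hydrogen H8. The hydrogen moves from carbon to oxygen: H8-C8 breaks and H8-O2 forms. In the same step C3-S5 breaks, which detaches the sulfur group from the ring. S5-O2 drops to a single bond, and C8-C3 rises to a double bond in the alkene `C[C:8](C)=[C:3]1CCC1`, where C8 now bears only its two methyl groups and C3 only its ring neighbours. The second product, `C[S:5][OH:2]`, is methanesulfenic acid, with S5 bearing the methyl group and O2 bearing the former H8.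
The two barriers are taken from the reactant at its lowest located minimum; one level serves throughout, B3LYP-D3(BJ)/def2-SVP in the gas phase, for geometries and harmonic frequencies too; in this class one molecule passes through the saddle point. No vibration is ever at rest; what all of them keep at absolute zero is the zero-point energy, and its change enters the barrier. This step has an electronic barrier of 25.0 kcal/mol; with zero-point energy it stands at 20.4 kcal/mol: a correction of -4.6 kcal/mol. Over 127 counted steps of the class: a median correction of -3.9 kcal/mol, -4.3 kcal/mol to -3.6 kcal/mol for four in five; this step's correction lies under that range. Expect a further step's barrier with zero-point energy to be its electronic barrier less 3.9 kcal/mol, with a margin of 0.4 kcal/mol, as in at least four of five counted steps of the class. Checked on this step itself: 21.1 kcal/mol from the rule, 20.4 kcal/mol from the calculation, a distance of 0.7 kcal/mol, outside the margin. B3LYP-D3(BJ)/def2-SVP puts this step's electronic barrier too low: on the same geometries ωB97M-V/def2-TZVP gives 37.4 kcal/mol.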